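`C[N:9](C)[C@:7]1(CC2CCC2)[N:5]=[N:8]1`

The case turns on one carbon, C7. It carries a dimethylamino group through N9, whose two methyl groups complete that nitrogen, and a methylene group that leads on to a cyclobutane ring. Its other two bonds go to the nitrogens N5 and N8, which are joined to each other by a double bond and carry no further substituent. The drawn reactant holds two rings: a three-membered ring of one carbon and two nitrogens, and a four-membered ring of carbons alone.

The reaction as drawn is `C[N:9](C)[C@:7]1(CC2CCC2)[N:5]=[N:8]1>>C[N:9](C)[C:7]CC1CCC1.[N:5]#[N:8]`. As drawn, from left to right, this step is a loss of dinitrogen from a diazirine to a carbene. Two bonds break in the drawing, C7-N5 and C7-N8, and no bond forms. N5 and N8 leave as dinitrogen, with N5-N8 drawn double on the left and triple on the right. C7 has four neighbours on the left and two on the right, N9 and the methylene carbon. The dimethylamino group and the cyclobutane ring are drawn alike on both sides. The drawing gives the atoms and bonds at the two ends of the step; energies and the place of the saddle point come from the calculation alone.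

What follows is electronic energy at B3LYP-D3(BJ)/def2-SVP in the gas phase wherever nothing else is named, with each barrier counted from the minimum at the reactant end of the path. By bond order is meant the Wiberg bond order in the IAO basis. Turning to the path, the saddle point is the matter to settle. Where does the transition state lie? The transition state lies at 22% of the stretch of the path in which the bonds change. Along the path the bonds change in one stage. The two breaking bonds are the ones to ask about at that point. How far have C7-N5 and C7-N8 come in bond order at the transition state? The two breaking bonds have made 31% of their change in bond order at the transition state, on average: by that measure (under 40% early, over 60% late) it is early; where it lies on the way, in per cent of the stretch, is another measure. How high does the energy stand there? In the calculation the climb comes out as a barrier of 17.1 kcal/mol in electronic energy above the minimum at the reactant end of the path at B3LYP-D3(BJ)/def2-SVP in the gas phase. Beside it the calculation places a barrier of 19.7 kcal/mol in electronic energy above the minimum at the reactant end of the path at ωB97M-V/def2-TZVP//B3LYP-D3(BJ)/def2-SVP in the gas phase.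

C7-N5 and C7-N8 are the bonds to look at next. 25% into the stretch of the path in which the bonds change, the electronic energy at B3LYP-D3(BJ)/def2-SVP in the gas phase stands at 16.8 kcal/mol above the minimum at the reactant end of the path; C7-N5 is 2.02 Å long (bond order 0.48), C7-N8 is 1.70 Å long (0.69). Then C7 again is the atom to watch. 98% into that stretch the energy stands at -10.7 kcal/mol; C7-N5 is 2.82 Å long (bond order 0.04), C7-N8 is 2.59 Å long (0.06). The point at 98% of that stretch is not the path's end: its energy stands 5.8 kcal/mol above the minimum at the product end of the path. The calculation arrives at a reaction energy of -16.5 kcal/mol in electronic energy between the minima at the two ends of the path at B3LYP-D3(BJ)/def2-SVP in the gas phase.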